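What happens in the step `N#Cc1ccc(/[N:5]=[CH:3]/[CH:6]=[CH:2]\[CH3:9])cc1>>N#Cc1ccc([NH:5]/[CH:3]=[CH:6]\[CH:2]=[CH2:9])cc1`, and how far apart do two kinds of calculation put its barrier?

Two bonds have to change outright: H9-N5 has to be made and H9-C9 has to be broken. As drawn, from left to right, this step is a [1,5] sigmatropic shift of hydrogen from a methyl group, cis to the imine carbon and facing the lone pair of nitrogen, to the nitrogen of a 1-azadiene, giving a dienamine. Start with the reactant. N5 carries a benzene ring and has a double bond to C3, and the ring bears a cyano group at the carbon opposite N5. C3 carries one hydrogen and is joined to C6, which has a double bond to C2; C6 and C2 each carry one hydrogen. C2 bears C9, the methyl group, and H9 is one of its three hydrogens. The chain C2, C6, C3 lies between the atom that gives up H9 and the atom that receives it. In the product, C3-N5 drops to a single bond, C6-C3 rises to a double bond, C2-C6 drops to a single bond and C9-C2 rises to a double bond. N5 now bears the former H9, and C9 is a terminal methylene.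

Gas phase, electronic energies, barriers from the reactant at its lowest located minimum; the geometries come from B3LYP-D3(BJ)/def2-SVP. +0.7 kcal/mol: by so much this step's barrier moves from M06-2X/def2-TZVP, 29.9 kcal/mol, to ωB97M-V/def2-TZVP, 30.6 kcal/mol. The median move among 193 steps of its class computed alike is +0.5 kcal/mol; eight of ten are found in the span from +0.2 kcal/mol to +0.8 kcal/mol: this step lies inside that span. The class's median added to the barrier at M06-2X/def2-TZVP estimates the barrier at ωB97M-V/def2-TZVP for a next step computed alike, 0.3 kcal/mol being the allowance: no fewer than eight of ten counted steps lay within the allowance. If nothing is added, this step's barrier at M06-2X/def2-TZVP is 0.7 kcal/mol off the one at ωB97M-V/def2-TZVP; adding the median gives 30.4 kcal/mol and leaves 0.2 kcal/mol: within the allowance. This step belongs to the 193 steps counted.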